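Both paths start from the same two molecules, `C=C[N:4]=[N+:9]=[N-:8]` and `CC(=O)O[CH:5]=[C:2](C)C`. The azide brings a chain of three nitrogens: N4 carries the vinyl group, N9 stands in the middle and N8 is the terminal atom. The alkene brings two carbons with different substituents: C5 carries a hydrogen and the acetate oxygen, and C2 carries the two methyl groups. In each path the ends of the azide chain add across the carbon-carbon double bond, two new bonds form and a ring of five atoms closes. In each path, too, C2-C5 drops to a single bond and N4-N9 drops to a single bond. The vinyl group and the acetate group are carried along as substituents of the new ring.

The fork lies in which nitrogen meets which carbon. The methyl-bearing carbon at substituted nitrogen path joins N4 to C2 and N8 to C5: `C=C[N:4]=[N+:9]=[N-:8].CC(=O)O[CH:5]=[C:2](C)C>>C=C[N:4]1[N:9]=[N:8][C@H:5](OC(C)=O)[C:2]1(C)C`. Its ring runs N4, N9, N8, C5, C2, with the dimethyl carbon bonded directly to the vinyl-bearing nitrogen. The methyl-bearing carbon at terminal nitrogen path joins N4 to C5 and N8 to C2: `C=C[N:4]=[N+:9]=[N-:8].CC(=O)O[CH:5]=[C:2](C)C>>C=C[N:4]1[N:9]=[N:8][C:2](C)(C)[C@@H:5]1OC(C)=O`. Its ring runs N4, N9, N8, C2, C5, with the acetate-bearing carbon bonded directly to the vinyl-bearing nitrogen.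

Several questions are open at this stage. What does each transition state look like? How high is each barrier? Which orientation does the calculation favour, and what do the two ring products come to in energy?

Bond orders are Wiberg bond orders in the IAO basis, at B3LYP-D3(BJ)/def2-SVP. Two measures describe each saddle point: the distance between the two atoms of a new bond, and the share of its change in bond order already made at that structure.

The optimised structure for the pairing of N4 with C2 has N4-C2 at 2.20 Å and N8-C5 at 2.11 Å at the transition state of the methyl-bearing carbon at substituted nitrogen path. N8-C5 at the transition state of the methyl-bearing carbon at substituted nitrogen path, 2.11 Å, is shorter than N4-C2, 2.20 Å. N4-C2 has made 30% of its change in bond order at the transition state of the methyl-bearing carbon at substituted nitrogen path, and N8-C5 has made 37% of its change in bond order.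

The pairing of N4 with C5 gives a saddle point with N4-C5 at 2.20 Å and N8-C2 at 2.10 Å at the transition state of the methyl-bearing carbon at terminal nitrogen path. N8-C2 at the transition state of the methyl-bearing carbon at terminal nitrogen path, 2.10 Å, is shorter than N4-C5, 2.20 Å. N4-C5 has made 29% of its change in bond order at the transition state of the methyl-bearing carbon at terminal nitrogen path, and N8-C2 has made 38% of its change in bond order.

Both structures now stand described, and the energies can enter. Energies are given in electronic energy at ωB97M-V/def2-TZVP//B3LYP-D3(BJ)/def2-SVP in the gas phase, unless something else is named, and a barrier is counted from the separated molecules. For the two saddle points, going from the methyl-bearing carbon at substituted nitrogen path to the methyl-bearing carbon at terminal nitrogen path lowers the barrier in electronic energy above the separated molecules at ωB97M-V/def2-TZVP//B3LYP-D3(BJ)/def2-SVP in the gas phase by 2.2 kcal/mol, from 22.3 kcal/mol to 20.1 kcal/mol. On those barriers, the methyl-bearing carbon at terminal nitrogen path is favoured over the methyl-bearing carbon at substituted nitrogen path, of the paths computed.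

How far along the way from the starting molecules to the ring do the two saddle points stand? The transition state is early in both paths.

The two rings differ in which atoms are bonded, and each has its own energy relative to the starting molecules. The reaction energy in electronic energy between the separate, relaxed molecules of the two sides at ωB97M-V/def2-TZVP//B3LYP-D3(BJ)/def2-SVP in the gas phase on the methyl-bearing carbon at terminal nitrogen path, -37.4 kcal/mol, is lower than that on the methyl-bearing carbon at substituted nitrogen path, -32.6 kcal/mol.

One further comparison sets the same two saddle points side by side. The barrier in electronic energy above the separated molecules at B3LYP-D3(BJ)/def2-SVP in the gas phase on the methyl-bearing carbon at terminal nitrogen path, 13.2 kcal/mol, is lower than that on the methyl-bearing carbon at substituted nitrogen path, 15.7 kcal/mol.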